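`COC[C@H:3]1[CH:8]=[CH:4][CH2:1][O:2][S@:7]1=O`

What happens to the ring in this step, and how high is its barrier?

The ring of atoms in which the bonds change runs C3, C8, C4, C1, O2, S7 and back to C3, six atoms as drawn in the reactant, and the reaction reads `COC[C@H:3]1[CH:8]=[CH:4][CH2:1][O:2][S@:7]1=O>>COC/[CH:3]=[CH:8]/[CH:4]=[CH2:1].O=[S:7]=[O:2]`.

As drawn, from left to right, this step is a retro-hetero-Diels-Alder loss of sulfur dioxide from a sultine to a diene.

In the reactant, C3 bears one hydrogen and a methoxymethyl group and is bonded to C8 and S7. C8 and C4 share the double bond of the ring. C1 is a methylene carbon between C4 and O2. S7 stands between O2 and C3 and also bears an oxygen outside the ring, drawn as a double bond. Two bonds break, C3-S7 and C1-O2, and the one ring becomes two separate molecules. C3-C8 rises to a double bond, C4-C1 rises to a double bond, and C8-C4 drops to a single bond. This gives an open chain of four carbons with a methylene end at C1 and the methoxymethyl group on C3. O2-S7 gains double-bond character, and S7 departs with its two oxygens as sulfur dioxide.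

B3LYP-D3(BJ)/def2-SVP, gas phase, for energies, geometries and harmonic frequencies alike; in this class one molecule passes through the saddle point, and both barriers count from the reactant at its lowest located minimum.

The energy that vibrations keep at absolute zero, the zero-point energy, differs between starting point and saddle point: that difference is added to the electronic barrier.

The electronic barrier of this step, 22.4 kcal/mol, becomes 20.3 kcal/mol with zero-point energy: the correction amounts to -2.1 kcal/mol.

Among 324 steps of this class the correction runs from -1.9 kcal/mol to -1.5 kcal/mol in four cases of five, with -1.7 kcal/mol as its median; the step told here lies under that range.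

On a further step of the class take 1.7 kcal/mol off the electronic barrier and keep a margin of 0.2 kcal/mol: that held in at least four of five counted steps.

Here: 22.4 kcal/mol less 1.7 kcal/mol leaves 20.7 kcal/mol, against 20.3 kcal/mol computed: 0.4 kcal/mol apart, outside the margin.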